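At the reactant end of the path, before any bond has started to change, stands the left side of `CCOC(=O)[C:9]1=[N:7][C@@H:6](C)[CH2:2]1>>CCOC(=O)[C:9](/[N:7]=[CH:6]\C)=[CH2:2]`. The reactant, `CCOC(=O)[C:9]1=[N:7][C@@H:6](C)[CH2:2]1`, is a four-membered ring of one nitrogen and three carbons, with one double bond in it. Read round the ring, the atoms are C9, N7, C6 and C2: C9 is doubly bonded to N7, N7 is singly bonded to C6, C6 is singly bonded to C2, and C2 is singly bonded back to C9.

The step drawn here, read from left to right, is a four-electron ring opening of a 1-azetine.

What does each ring atom carry? C9 bears the ethyl ester group, joined through its carbonyl carbon, and has no hydrogen. N7 bears neither a hydrogen nor any other group. C6 bears the methyl group and one hydrogen, and it is the stereocentre of the drawn ring. C2 is a methylene carbon with two hydrogens. The ester group thus sits on the carbon end of the ring's double bond, the methyl group sits on the carbon joined to the nitrogen, and the methylene lies between C6 and C9.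

What stands at the other end? The product, `[CH2:2]=[C:9](/[N:7]=[CH:6]\C)C(=O)OCC`, is an open chain in which C2, C9, N7 and C6 lie in a row. C2 is a methylene end, doubly bonded to C9. C9 carries the ester group and is singly bonded to N7. N7 is doubly bonded to C6, which carries the methyl group and one hydrogen. Double and single bonds alternate along this chain, and the ring is gone.

Which bonds have to change? C2-C6 breaks; it is the ring bond opposite the double bond, and the one bond lost outright. C2-C9 rises to a double bond. N7-C6 rises to a double bond. C9-N7 drops to a single bond. These are the four bonds of the ring, and each of them changes in the same step. The ester group and the methyl group keep their own bonds as drawn.

Where do the groups stand in this change? The ester group stands on C9, the one ring carbon with a double bond at both ends of the path, to N7 in the reactant and to C2 in the product. The methyl group stands on C6, an atom of the bond that breaks.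

At B3LYP-D3(BJ)/def2-SVP in the gas phase: electronic energies, counted from the minimum at the reactant end of the path; a bond's progress is the share made of its change in Wiberg bond order between the path's two ends.

37.3 kcal/mol up to the saddle point, -7.9 kcal/mol from end to end of the path.

The saddle point in numbers: C2-C6 2.15 Å (bond order 0.54).

The 284 steps of its class, computed alike, have a median of 46% for how far the breaking bond has come at the saddle point, and eight of ten lie between 44% and 50%; here it is 46%: this step lies inside that span.

Up to a reaction energy of -6.2 kcal/mol, their median, these steps make up the more downhill half, with saddle points at a median of 45%; the other half at 47%: in this class the bonds have come less far at the saddle points of the more downhill steps; this step is of the more downhill half.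

Beside two other classes computed alike, from the most downhill on, each with its median reaction energy and the median of how far the bonds have come at its saddle points: a loss of carbon dioxide from a dioxazolone to an isocyanate (the Lossen type), 65 steps: -46.0 kcal/mol, 45%; a transfer of two hydrogens from formic acid to a carbonyl group, drawn as one step, 66 steps: -17.7 kcal/mol, 42%; this step's class, 284 steps: -6.2 kcal/mol, 46%.

Eight of ten or more of the steps of this step's class keep within 4 points of its median; allow for as much on a next step of the class; less far the more downhill that next step is.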